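`O=C(C(F)(F)F)[c:11]1cc[c:1]([O:4][CH2:5][CH:7]=[CH2:6])[cH:9][cH:2]1`

On the reactant side, C1 of the benzene ring carries the ether oxygen O4, and O4 carries an allyl group through its methylene carbon C5. C7 and the terminal alkene carbon C6 complete that group. Next to C1 stands the ring carbon C9, which bears a hydrogen, and across the ring from C1 stands C11, which carries the trifluoroacetyl group. We write the reaction out as drawn: `O=C(C(F)(F)F)[c:11]1cc[c:1]([O:4][CH2:5][CH:7]=[CH2:6])[cH:9][cH:2]1>>O=C(C(F)(F)F)[C:11]1=[CH:2][C@@H:9]([CH2:6][CH:7]=[CH2:5])[C:1](=[O:4])C=C1`. Two bonds are marked: C9-C6 forms and O4-C5 breaks. In the drawing, C1-O4, C5-C7 and C2-C11 each rise to a double bond, while C7-C6, C9-C1 and C9-C2 each drop to a single bond. On the product side, C9 bears a hydrogen and the allyl group, now attached through C6. As drawn, from left to right, this step is a Claisen-type [3,3]-sigmatropic rearrangement of an allyl vinyl or allyl aryl ether, sulfide or amine. O4, C5, C7, C6, C9 and C1 make up the six-membered ring of the transition state, and its shape is a boat.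

What might we say from these structures alone? The forecaster expected the loss of the benzene ring to be the main cost. The forecaster reasoned that the withdrawing trifluoroacetyl group would stiffen C1-O4 and make C9 a poorer nucleophile. The forecaster judged that the boat shape would add a further cost to the barrier. It reasoned that the acyl group would support the carbonyl developing at C1, so O4-C5 should break ahead of C9-C6 forming. The transition state should be central, and the path should run in one stage through a single saddle point.

Now we follow the path. For all that comes, the setting, unless another is named: electronic energy, B3LYP-D3(BJ)/def2-SVP, the gas phase, with a barrier measured from the minimum at the reactant end of the path. Throughout, the bond orders are of Wiberg's kind, in the IAO basis and the charges are IAO charges.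

For C9-C6 and O4-C5, the point at 50% of the stretch of the path in which the bonds change has an electronic energy at B3LYP-D3(BJ)/def2-SVP in the gas phase of 37.6 kcal/mol above the minimum at the reactant end of the path, with 2.34 Å for C9-C6 (bond order 0.27), 2.18 Å for O4-C5 (0.27).

Where does the transition state lie? The transition state comes at 55% of the stretch of the path in which the bonds change. The blind forecast that the transition state would be central holds: judged by how far the bond changes have come at the transition state, 56% on average (under 40% early, over 60% late), the transition state is central; the per cent of the stretch says where it lies on the way, which is another measure.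

How high is the barrier? The calculation gives a 44.8 kcal/mol barrier in electronic energy above the minimum at the reactant end of the path at ωB97M-V/def2-TZVP//B3LYP-D3(BJ)/def2-SVP in the gas phase. Beside it stands a 37.8 kcal/mol barrier in electronic energy above the minimum at the reactant end of the path at B3LYP-D3(BJ)/def2-SVP in the gas phase. The blind forecast of 34.0 kcal/mol for the barrier in electronic energy above the minimum at the reactant end of the path at B3LYP-D3(BJ)/def2-SVP in the gas phase proved 3.8 kcal/mol too low.

Do C9-C6 and O4-C5 change together or one after the other? The blind forecast that O4-C5 would change before C9-C6 along the path holds: along the path O4-C5 changes before C9-C6. On the stretch itself, O4-C5 reaches half of its change at 35% of the stretch of the path in which the bonds change, and C9-C6 reaches half of its change at 66% of that stretch. As for the form of the profile, the blind forecast that the path would run in one stage holds: the path runs in one stage.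

We look again at C9-C6 and O4-C5: the point at 98% of the stretch of the path in which the bonds change has an electronic energy at B3LYP-D3(BJ)/def2-SVP in the gas phase of 25.2 kcal/mol above the minimum at the reactant end of the path, with 1.69 Å for C9-C6 (bond order 0.85), 2.59 Å for O4-C5 (0.02). At 98% of that stretch the path is not yet at its end: the energy there lies 10.7 kcal/mol above the minimum at the product end of the path. Next comes a reaction energy of 14.5 kcal/mol in electronic energy between the minima at the two ends of the path at B3LYP-D3(BJ)/def2-SVP in the gas phase.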